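Let us stand at the board and begin with what is drawn: `Fc1ccc([C@@H:5]([CH:1]=[CH2:2])[O:9][C:4](C(F)(F)F)=[NH:8])cc1>>Fc1ccc(/[CH:5]=[CH:1]\[CH2:2][NH:8][C:4](C(F)(F)F)=[O:9])cc1`. On the left, C5 carries the fluorophenyl ring and a hydrogen, and it is bonded to both O9 and C1. C1 and C2 make up the vinyl group, with C2 as its methylene end. O9 links C5 to C4. C4 carries the trifluoromethyl group and is double-bonded to N8, and N8 bears a hydrogen. On the right, the fluorophenyl ring is still on C5, but C5 is now double-bonded to C1, with the ring and C2 drawn on the same side of that double bond. C2 is now a methylene group bonded to N8, and C4 has become a carbonyl carbon that still carries the trifluoromethyl group.

Reading across the arrow, we can list what must change. N8-C2 forms and O9-C5 breaks. C4-O9 rises to a double bond, and so does C5-C1. N8-C4 drops to a single bond, and so does C1-C2. At the transition state the reacting atoms form a ring of six atoms, a chair.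

As drawn, from left to right, this step is a [3,3]-sigmatropic rearrangement of an allylic imidate to an amide (the Overman type).

Before we look at any numbers, let us take a forecast made from these structures alone. The forecaster reasoned that the shift would pass through one transition state with no intermediate. It expected the aryl group to assist the loosening of O9-C5 by stabilizing positive charge on C5. The forecaster argued that the trifluoromethyl group would pull electron density toward O9 and that this would further encourage the loosening. Bond breaking should therefore lead, with N8-C2 still long at the transition state. The forecaster reasoned that the large driving force toward the amide carbonyl would favour an early transition state, and that a loose geometry would point the same way. On the barrier, the forecaster thought that the aryl and trifluoromethyl groups would lower it and that the arrangement needed for the drawn product would raise it.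

Now we follow the path from the reactant end toward the product end. What follows is electronic energy at B3LYP-D3(BJ)/def2-SVP in the gas phase wherever nothing else is named, with each barrier counted from the minimum at the reactant end of the path. Bond orders are Wiberg bond orders in the IAO basis and charges are IAO charges.

How many stages does this path have? The blind forecast that the path would run in one stage holds: the path has a single stage.

Two distances deserve our attention all the way along: the one between N8 and C2, where a bond has to appear, and the one between O9 and C5, where a bond has to go. We write them on the board at a point near the start of the stretch. At 4% of the stretch of the path in which the bonds change the electronic energy at B3LYP-D3(BJ)/def2-SVP in the gas phase is 18.1 kcal/mol above the minimum at the reactant end of the path, with N8-C2 at 2.67 Å (bond order 0.03), O9-C5 at 1.56 Å (0.78).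

Next we ask where the top of the climb lies. The transition state comes at 42% of the stretch of the path in which the bonds change. As for its position, the blind forecast that the transition state would be early does not hold: judged by how far the bond changes have come, the transition state is central.

How high is that top? The climb comes out as a 28.3 kcal/mol barrier in electronic energy above the minimum at the reactant end of the path at B3LYP-D3(BJ)/def2-SVP in the gas phase. Beside it stands a 35.6 kcal/mol barrier in electronic energy above the minimum at the reactant end of the path at ωB97M-V/def2-TZVP//B3LYP-D3(BJ)/def2-SVP in the gas phase. The blind forecast of 27.0 kcal/mol for the barrier in electronic energy above the minimum at the reactant end of the path at B3LYP-D3(BJ)/def2-SVP in the gas phase came out 1.3 kcal/mol too low, which counts as a hit.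

Now the question of sequence: do the two bonds change in concert, or does one of them run ahead of the other? We can mark on the board where each bond stands at the midpoint of its own change. O9-C5 reaches half of its change at 31% of the stretch of the path in which the bonds change, and N8-C2 reaches half of its change at 63% of that stretch. The blind forecast that O9-C5 would change before N8-C2 along the path holds: along the path N8-C2 lags behind O9-C5.

Let us walk on past the top of the path. The same two distances are what we read there, at a point near the close of the stretch. At 97% of the stretch of the path in which the bonds change the electronic energy at B3LYP-D3(BJ)/def2-SVP in the gas phase is 2.8 kcal/mol above the minimum at the reactant end of the path, with N8-C2 at 1.56 Å (bond order 0.89), O9-C5 at 2.51 Å (0.02).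

At 97% of that stretch the path is not yet at its end: the energy there lies 24.4 kcal/mol above the minimum at the product end of the path. Overall the calculation gives a -21.6 kcal/mol reaction energy in electronic energy between the minima at the two ends of the path at B3LYP-D3(BJ)/def2-SVP in the gas phase.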